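The forecaster looked at `C[C:3](C)=[C:6]=O.CC(C(C)C)=[C:5]=[O:1]>>C/C(C(C)C)=[C:5]1\[C:3](C)(C)[C:6](=O)[O:1]1` and thought that the two new bonds would differ in character. As drawn, from left to right, this step is a [2+2] cycloaddition of two ketenes to a 4-alkylidene beta-lactone (the diketene type). Partner A is `C[C:3](C)=[C:6]=O`, which bears C3 and C6, and partner B is `CC(=[C:5]=[O:1])C(C)C`, which bears O1 and C5. Two bonds form, C3-C5 and C6-O1, while C3-C6 and C5-O1 drop to single bonds. The product carries a four-membered ring.

What has to be known about these atoms before anything else? The forecaster reasoned that C3 would be the nucleophilic end of partner A and that C5 would be the strongly electrophilic carbon of partner B. It reasoned that C3-C5 would therefore form first, and it expected C6-O1 to lag. The forecaster argued that O1 would become a good nucleophile only once electron density had been pushed onto it through the developing C3-C5 bond. It thought that C6 would become sufficiently electrophilic only as its own cumulene unfolded. At the transition state C3-C5 should be partly made, while C6-O1 should remain long. The forecaster concluded that one bond partly made and the other barely begun would make the transition state central. How high should the climb be? The forecaster judged the height from two neutral closed-shell molecules forming a four-membered ring.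

Is there a saddle point between the two sides at all? The calculation locates one, with a single imaginary frequency of 313i cm-1. Start with the carbon-carbon contact. The path finishes with C3-C5 measuring 1.52 Å at the product end of the path, and the saddle point has C3-C5 measuring 1.77 Å at the transition state. The forecast of 2.05 Å for C3-C5 was 0.28 Å too long. The other contact needs the same check. The path finishes with C6-O1 measuring 1.38 Å at the product end of the path, and the saddle point has C6-O1 measuring 2.44 Å at the transition state. The forecast of 2.50 Å for C6-O1 was 0.06 Å too long, which counts as a hit.

Lengths alone leave open how far each bond has changed, and that needs a measure. Here bond orders are Wiberg bond orders in the IAO basis and charges are IAO charges, at B3LYP-D3(BJ)/def2-SVP. The saddle point carries a C3-C5 bond order of 0.59 at the transition state and a C6-O1 bond order of 0.11. What of the two bonds that lose order? They stand at a C3-C6 bond order of 1.22 and a C5-O1 bond order of 1.48. C3-C5 has made 61% of its change in bond order, and C6-O1 has made 11% of its change in bond order. The two forming bonds have made 36% of their change in bond order on average. The blind forecast that the transition state would be central does not hold: the transition state is early. How many stages does the path have? The path has a single stage.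

Energies come in now, and their convention has to be fixed: unless something else is named, an energy here is an electronic energy at ωB97M-V/def2-TZVP on geometries from B3LYP-D3(BJ)/def2-SVP in the gas phase, and a barrier is counted from the separated molecules. What separates the two ends of the path? The step comes with a reaction energy of -36.3 kcal/mol in electronic energy between the separate, relaxed molecules of the two sides at ωB97M-V/def2-TZVP//B3LYP-D3(BJ)/def2-SVP in the gas phase. How do the orbitals of the partners line up? The gap from the HOMO of partner A to the LUMO of partner B at B3LYP-D3(BJ)/def2-SVP, 5.1 eV, and the gap from the HOMO of partner B to the LUMO of partner A at B3LYP-D3(BJ)/def2-SVP, 5.1 eV, are about the same. Which partner pays for reaching the saddle point? The electronic distortion energy of partner A at B3LYP-D3(BJ)/def2-SVP in the gas phase, 13.6 kcal/mol, is smaller than that of partner B, 31.6 kcal/mol. Does that account close? The 13.6 kcal/mol of electronic energy to distort partner A, the 31.6 kcal/mol of electronic energy to distort partner B and the electronic interaction energy of -23.4 kcal/mol between them add up to the barrier of 21.8 kcal/mol in electronic energy above the separated molecules at B3LYP-D3(BJ)/def2-SVP in the gas phase. How high is the climb with the convention named above? The calculation gives a barrier in electronic energy above the separated molecules at ωB97M-V/def2-TZVP//B3LYP-D3(BJ)/def2-SVP in the gas phase that comes to 23.4 kcal/mol. The blind forecast of 24.0 kcal/mol for the barrier in electronic energy above the separated molecules at ωB97M-V/def2-TZVP//B3LYP-D3(BJ)/def2-SVP in the gas phase was 0.6 kcal/mol too high, which counts as a hit.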